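Groups first, straight from the drawing: `Fc1ccc([N:8]=[N+:5]=[N-:4])cc1.CO[C:7]#[CH:1]>>CO[c:7]1[n:8](-c2ccc(F)cc2)[n:5][n:4][cH:1]1`. The azide `[N-:4]=[N+:5]=[N:8]c1ccc(F)cc1` is shared by every member, with the fluorophenyl ring on N8 and with N4 at the free end of the chain. On the alkyne, C1 carries a hydrogen and C7 carries the group that varies.

Two bonds form, N8-C7 and N4-C1, and the product `CO[c:7]1[cH:1][n:4][n:5][n:8]1-c1ccc(F)cc1` has a five-membered ring built from N8, N5, N4, C1 and C7. No bond is drawn as breaking.

The partners differ in the group on C7: methoxy in `[CH:1]#[C:7]OC`, methoxymethyl in `[CH:1]#[C:7]COC`, ethoxy in `[CH:1]#[C:7]OCC`, cyclopropyl in `[CH:1]#[C:7]C1CC1`. Sorting by the atom attached to C7 gives two pairs: methoxy and ethoxy put an oxygen there, methoxymethyl and cyclopropyl put a carbon there. In methoxymethyl the oxygen stands one carbon out from C7. Cyclopropyl has no oxygen, and its three-membered ring is joined to C7 through a ring carbon.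

Open questions for later me: how high is each barrier, what else changes from member to member, and are the two new bonds equally long at the saddle point?

Convention before any energy: unless the sentence names something else, read every energy as electronic energy at ωB97M-V/def2-TZVP on geometries from B3LYP-D3(BJ)/def2-SVP in the gas phase and every barrier as measured from the separated molecules.

Take methoxy and methoxymethyl, apart by one carbon between C7 and the oxygen. Here the barrier in electronic energy above the separated molecules at ωB97M-V/def2-TZVP//B3LYP-D3(BJ)/def2-SVP in the gas phase for the methoxy member, 18.2 kcal/mol, and that for the methoxymethyl member, 17.4 kcal/mol, are about the same. Then ethoxy beside cyclopropyl, oxygen on C7 against carbon on C7. The barrier in electronic energy above the separated molecules at ωB97M-V/def2-TZVP//B3LYP-D3(BJ)/def2-SVP in the gas phase for the ethoxy member, 18.5 kcal/mol, and that for the cyclopropyl member, 19.2 kcal/mol, are about the same. Over all four, the calculation finds a range of 1.8 kcal/mol between the lowest and the highest value of the barrier in electronic energy above the separated molecules at ωB97M-V/def2-TZVP//B3LYP-D3(BJ)/def2-SVP in the gas phase in the series.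

What does the reaction energy do from member to member? In rising order of the reaction energy in electronic energy between the separate, relaxed molecules of the two sides at ωB97M-V/def2-TZVP//B3LYP-D3(BJ)/def2-SVP in the gas phase: the ethoxy member, -78.1 kcal/mol, and the methoxy member, -78.1 kcal/mol, about the same; the methoxymethyl member, -74.1 kcal/mol; the cyclopropyl member, -71.9 kcal/mol.

Next quantity: the distance across each forming bond at the transition state. Take N8-C7, the bond to the carbon bearing the varied group. In rising order of the length of N8-C7 at the transition state: the methoxy member, 2.18 Å, and the ethoxy member, 2.19 Å, about the same; the methoxymethyl member, 2.26 Å; the cyclopropyl member, 2.30 Å. Now N4-C1, at the carbon bearing the hydrogen. In rising order of the length of N4-C1 at the transition state: the cyclopropyl member, 2.09 Å, and the methoxymethyl member, 2.10 Å, about the same; the ethoxy member, 2.19 Å, and the methoxy member, 2.21 Å, about the same.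

How do the two lengths compare within one member? For the pair with carbon on C7, N4-C1 at the transition state of the methoxymethyl member, 2.10 Å, is shorter than N8-C7, 2.26 Å, and N4-C1 at the transition state of the cyclopropyl member, 2.09 Å, is shorter than N8-C7, 2.30 Å. For the pair with oxygen on C7, N8-C7 at the transition state of the methoxy member, 2.18 Å, and N4-C1, 2.21 Å, are about the same, and N8-C7 at the transition state of the ethoxy member, 2.19 Å, and N4-C1, 2.19 Å, are about the same.

Bond orders take over here, and bond orders are Wiberg bond orders in the IAO basis, at B3LYP-D3(BJ)/def2-SVP. The transition state is early in all four members. How far have the forming bonds come? The two forming bonds have made 21% of their change in bond order on average at the transition state of the methoxy member, and the two forming bonds have made 21% of their change in bond order on average at the transition state of the ethoxy member. For the pair with carbon on C7, the two forming bonds have made 22% of their change in bond order on average at the transition state of the methoxymethyl member, and the two forming bonds have made 22% of their change in bond order on average at the transition state of the cyclopropyl member.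

How evenly do N4-C1 and N8-C7 change? N4-C1 and N8-C7 are about equally far along at the transition state of the methoxy member, with a synchronicity of 0.98 at the transition state of the methoxy member. At the transition state of the ethoxy member, N4-C1 and N8-C7 are about equally far along, with a synchronicity of 0.97 at the transition state of the ethoxy member. The pair with carbon on C7 shows a synchronicity of 0.89 at the transition state of the methoxymethyl member and a synchronicity of 0.84 at the transition state of the cyclopropyl member.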